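`F[C:3]1=[C:4](Cl)[C:1](=[O:10])[C:2](=[O:8])[O:5]1`

Fluorine sits on C3 and chlorine on C4, the two ends of the ring's carbon-carbon double bond; C3 is also bonded to the ring oxygen O5, and C4 to C1, a ketone carbon bearing O10. The five-membered ring closes through C2, which carries the carbonyl oxygen O8 and is bonded to both O5 and C1: `F[C:3]1=[C:4](Cl)[C:1](=[O:10])[C:2](=[O:8])[O:5]1>>[O+:8]#[C-:2].F[C:3](=[O:5])[C:4](Cl)=[C:1]=[O:10]`. The step drawn here, read from left to right, is a loss of carbon monoxide from a furan-2,3-dione to an alpha-oxoketene. The product side holds two molecules: carbon monoxide, `[C-:2]#[O+:8]`, built from C2 and O8, and the open-chain `[O:10]=[C:1]=[C:4](Cl)[C:3](=[O:5])F`, an acid fluoride at C3 and a ketene along C4, C1 and O10. Two bonds break, O5-C2 and C2-C1, and no bond forms between atoms that were apart. C3-O5 rises to a double bond, C4-C3 drops to a single bond, C1-C4 rises to a double bond, and C2-O8 rises to a triple bond. All energies are electronic energies in the gas phase; reaction energies are differences between the separate, relaxed molecules of the two sides; one set of geometries, optimised at B3LYP-D3(BJ)/def2-SVP, serves both levels. At B3LYP/def2-SVP this step's reaction energy is 5.7 kcal/mol; at B3LYP-D3(BJ)/def2-SVP it is 8.6 kcal/mol: the reaction energy shifts by +2.9 kcal/mol. For this class (350 counted steps), the shift has a median of +3.0 kcal/mol, eight of ten from +2.6 kcal/mol to +3.2 kcal/mol; this step, one of those counted, lies inside that span. With a further step of this class in hand, the class's rule gives its reaction energy at B3LYP-D3(BJ)/def2-SVP as the one at B3LYP/def2-SVP plus 3.0 kcal/mol; the margin is 0.4 kcal/mol (how far the span above reaches from its median); the margin tells how well the one level can stand in for the other in this class, not how accurate either is. Worked on this step, 5.7 kcal/mol plus 3.0 kcal/mol makes 8.7 kcal/mol; the value computed at B3LYP-D3(BJ)/def2-SVP is 8.6 kcal/mol; the difference, 0.1 kcal/mol, is inside the margin.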